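On the board we have `[CH:7]#[N+:3][NH-:8].C/[CH:5]=[CH:2]\C=O>>C[C@@H:5]1[NH:8][N:3]=[CH:7][C@@H:2]1C=O`, and we start with what sits on the reacting atoms. C5 carries a methyl group, C2 carries the aldehyde group, and a double bond joins the two. In the other molecule, C7 carries one hydrogen, N8 carries one hydrogen and the negative formal charge, and N3 between them carries the positive formal charge. As drawn, from left to right, this step is a 1,3-dipolar cycloaddition of a nitrile imine to an alkene. C7-C2 and N8-C5 form, C2-C5 drops to a single bond, C7-N3 drops to a double bond, and a ring of five atoms closes.

What should we expect from the structures alone? The forecaster reasoned that this small parent dipole should be highly reactive. It expected the aldehyde group to lower the empty orbital of the alkene and thereby the barrier. It expected the methyl group on C5 to offset that in part. The forecaster argued that two strong new bonds arising from pi systems should carry the step downhill. The forecaster reasoned that a dipole without aryl groups should be high in energy, and that this should make the step even more exothermic.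

Before we put a number on the climb, one convention: unless something else is named, barriers are counted from the separated molecules and given in electronic energy, in the gas phase, at ωB97M-V/def2-TZVP//B3LYP-D3(BJ)/def2-SVP. The calculation gives a 4.5 kcal/mol barrier above the separated molecules, in electronic energy at ωB97M-V/def2-TZVP//B3LYP-D3(BJ)/def2-SVP in the gas phase. The blind forecast of 5.0 kcal/mol for the barrier in electronic energy above the separated molecules at ωB97M-V/def2-TZVP//B3LYP-D3(BJ)/def2-SVP in the gas phase was 0.5 kcal/mol too high, which counts as a hit.

Now we walk through the kinds of energy for this same saddle point. Adding the vibrational ground level brings us to a 5.9 kcal/mol barrier above the separated molecules, in electronic energy with zero-point energy at ωB97M-V/def2-TZVP//B3LYP-D3(BJ)/def2-SVP in the gas phase. Next comes a 5.2 kcal/mol barrier above the separated molecules, in enthalpy at ωB97M-V/def2-TZVP//B3LYP-D3(BJ)/def2-SVP in the gas phase. At B3LYP-D3(BJ)/def2-SVP in the gas phase, enthalpy in place of electronic energy moves the barrier, counted from the separated molecules, by 0.7 kcal/mol: the two values count as about the same. Then we reach a 17.5 kcal/mol barrier above the separated molecules, in free energy (harmonic, 1 atm) at ωB97M-V/def2-TZVP//B3LYP-D3(BJ)/def2-SVP in the gas phase.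

The treatment of low modes after Grimme places each vibration's entropy between that of a harmonic oscillator and that of a free rotor, the softer the vibration the closer to the rotor, while zero-point energy and enthalpy stay harmonic. With that treatment we have a 17.7 kcal/mol barrier above the separated molecules, in free energy (low modes after Grimme, 1 atm) at ωB97M-V/def2-TZVP//B3LYP-D3(BJ)/def2-SVP in the gas phase.

The standard state comes last. The harmonic modes give a 15.6 kcal/mol barrier above the separated molecules, in free energy (harmonic, 1 M) at ωB97M-V/def2-TZVP//B3LYP-D3(BJ)/def2-SVP in the gas phase. The low modes after Grimme give a 15.8 kcal/mol barrier above the separated molecules, in free energy (low modes after Grimme, 1 M) at ωB97M-V/def2-TZVP//B3LYP-D3(BJ)/def2-SVP in the gas phase.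

What happens if we keep the structures and change the method? Keeping the structures of the saddle point and of the minima on both sides as B3LYP-D3(BJ)/def2-SVP gave them, the barrier in electronic energy above the separated molecules in the gas phase is 2.9 kcal/mol at B3LYP-D3(BJ)/def2-SVP, 3.2 kcal/mol at M06-2X/6-311+G(d,p), 5.3 kcal/mol at M06-2X/def2-TZVP, 5.2 kcal/mol at ωB97X-D/def2-SVP and 4.5 kcal/mol at ωB97M-V/def2-TZVP. We can set each of these against the level that made the geometry. With B3LYP-D3(BJ)/def2-SVP as the reference, M06-2X/6-311+G(d,p)//B3LYP-D3(BJ)/def2-SVP moves the barrier, counted from the separated molecules, by no more than 0.3 kcal/mol, in electronic energy in the gas phase: the two values count as about the same. With B3LYP-D3(BJ)/def2-SVP as the reference, M06-2X/def2-TZVP//B3LYP-D3(BJ)/def2-SVP gives a barrier, counted from the separated molecules, that is 2.4 kcal/mol higher, in electronic energy in the gas phase. With B3LYP-D3(BJ)/def2-SVP as the reference, ωB97X-D/def2-SVP//B3LYP-D3(BJ)/def2-SVP gives a barrier, counted from the separated molecules, that is 2.3 kcal/mol higher, in electronic energy in the gas phase.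

Where does the step lead? The path ends with a reaction energy of -58.4 kcal/mol between the minima at the two ends of the path, in electronic energy at ωB97M-V/def2-TZVP//B3LYP-D3(BJ)/def2-SVP in the gas phase. The geometry's own level has a reaction energy of -49.9 kcal/mol between the minima at the two ends of the path, in electronic energy at B3LYP-D3(BJ)/def2-SVP in the gas phase. We also write down a reaction energy of -65.6 kcal/mol between the separate, relaxed molecules of the two sides, in electronic energy at ωB97M-V/def2-TZVP//B3LYP-D3(BJ)/def2-SVP in the gas phase. The blind forecast of -52.0 kcal/mol for the reaction energy in electronic energy between the separate, relaxed molecules of the two sides at ωB97M-V/def2-TZVP//B3LYP-D3(BJ)/def2-SVP in the gas phase was 13.6 kcal/mol too high.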